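The bonds to be made and broken are those of `C[C:2]1=[C:8](F)[CH2:1][C:6](=O)[O:5][CH2:9]1>>C[C:2]([C:8](F)=[CH2:1])=[CH2:9].O=[C:6]=[O:5]`. The step drawn here, read from left to right, is a retro-hetero-Diels-Alder loss of carbon dioxide from a 3,6-dihydro-2-pyranone to a diene. The reactant is a six-membered ring built from C2, C8, C1, C6, O5 and C9, with a carbonyl oxygen on C6, a fluorine on C8 and a methyl group on C2. C1 and C9 are the two methylene carbons of the ring. C1-C6 and C9-O5 break, and the ring opens into two molecules. C1-C8 rises to a double bond, C2-C9 rises to a double bond, and C8-C2 drops to a single bond. O5-C6 rises to a double bond, and C6 leaves with its two oxygens as carbon dioxide. The other product is the diene `[CH2:9]=[C:2](C)[C:8](=[CH2:1])F`, whose four-carbon chain runs C1, C8, C2, C9. Every structure stays as optimised in the gas phase; a solvent model changes the energy alone; the barriers told here are electronic energies, all at B3LYP-D3(BJ)/def2-SVP; the zero of every barrier is the reactant at its lowest located minimum. This step's barrier is 38.5 kcal/mol in the gas phase and 35.2 kcal/mol in a conductor-like polarizable continuum model of acetonitrile: a change of -3.3 kcal/mol. Across the 493 steps counted in this class, eight of ten shifts lie from -4.2 kcal/mol to -0.8 kcal/mol, around a median of -2.4 kcal/mol; this step, itself counted, lies within that span. Turning to a further step of this class, take 2.4 kcal/mol off the value in the gas phase, and the result estimates that step's barrier in the conductor-like model of acetonitrile, in most cases within 1.8 kcal/mol, the span's greatest distance from the median; the margin speaks of the shift alone and leaves open whether the continuum model is right; with 1.8 kcal/mol of margin on 2.4 kcal/mol, eight cases of ten share the sign of the shift, while its size runs from -4.2 kcal/mol to -0.8 kcal/mol. For the step at hand, 38.5 kcal/mol less 2.4 kcal/mol gives 36.1 kcal/mol, and the calculation in the conductor-like model of acetonitrile has 35.2 kcal/mol; the two lie 0.9 kcal/mol apart, inside the margin; without the 2.4 kcal/mol of the rule the gap is 3.3 kcal/mol.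

How often such an estimate holds was counted on some computed cases of the class; for further cases it may hold less often.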